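What sits on and next to the reacting atoms can be read directly from the drawn reaction, `[CH:4]#[N+:6][O-:7].COc1ccc(C[C:9]#[CH:5])cc1>>COc1ccc(C[c:9]2[o:7][n:6][cH:4][cH:5]2)cc1`. As drawn, from left to right, this step is a 1,3-dipolar cycloaddition of a nitrile oxide to an alkyne. In the nitrile oxide `[CH:4]#[N+:6][O-:7]` the carbon C4 carries one hydrogen as its sole substituent; it is joined by a triple bond to N6, which bears the formal positive charge, and N6 is joined to O7, which bears the formal negative charge. The alkyne `[CH:5]#[C:9]Cc1ccc(OC)cc1` has a terminal carbon, C5, with one hydrogen, and an inner carbon, C9, joined by a triple bond to C5. C9 carries a methylene group, and that methylene links it to a benzene ring with a methoxy group para to the point of attachment. The benzene ring and its methoxy group stand beyond the methylene carbon, and neither holds a reacting atom. Two bonds form in the step: C4-C5 joins the carbon of the nitrile oxide to the terminal alkyne carbon, and O7-C9 joins the oxygen to the substituted alkyne carbon. The product `COc1ccc(C[c:9]2[cH:5][cH:4][n:6][o:7]2)cc1` has a new five-membered ring of O7, N6, C4, C5 and C9, with no formal charges. Written with alternating bonds, that ring has a double bond at C4-N6, where the nitrile oxide has a triple bond, and a double bond at C5-C9, where the alkyne has a triple bond. N6-O7 is drawn as a single bond on both sides of the arrow. C4 and C5 each keep their hydrogen, and C9 keeps the methylene group, now the link between the two rings. Counted from the separated molecules: electronic energies, gas phase, geometries from B3LYP-D3(BJ)/def2-SVP throughout. Between B3LYP/def2-SVP and B3LYP-D3(BJ)/def2-SVP this step's barrier moves by -3.9 kcal/mol: from 15.0 kcal/mol to 11.1 kcal/mol. Its class, 118 steps computed alike, has a median of -6.8 kcal/mol for that change, with eight of ten from -8.5 kcal/mol to -5.2 kcal/mol: this step lies over the upper end of that span. In eight of ten or more of these steps the class's median, added to the barrier at B3LYP/def2-SVP, gave the barrier at B3LYP-D3(BJ)/def2-SVP to within 1.7 kcal/mol: on a next step of the class computed alike allow for that much. On this step itself 15.0 kcal/mol with the median added gives 8.2 kcal/mol, 2.9 kcal/mol from the 11.1 kcal/mol at B3LYP-D3(BJ)/def2-SVP: outside that allowance; taken as it is, the barrier at B3LYP/def2-SVP misses that at B3LYP-D3(BJ)/def2-SVP by 3.9 kcal/mol; this step is one of the 118 steps counted.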